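`c1ccc(-c2ccccc2[C:10]2=[CH:6][C:5](=[O:8])[C:4](=[O:9])[O:2]2)nc1`

Let us begin with what sits around the reacting atoms. C4 carries the carbonyl oxygen O9 and stands between the ring oxygen O2 and C5. C5 carries a carbonyl oxygen of its own, O8, and its other ring neighbour is C6, which bears one hydrogen and is double-bonded to C10. C10 is bonded to O2, which completes the five-membered ring, and it also carries a phenyl ring with a pyridyl group at the ortho position.

We write the whole step on the board: `c1ccc(-c2ccccc2[C:10]2=[CH:6][C:5](=[O:8])[C:4](=[O:9])[O:2]2)nc1>>c1ccc(-c2ccccc2[C:10]([CH:6]=[C:5]=[O:8])=[O:2])nc1.[C-:4]#[O+:9]`. As drawn, from left to right, this step is a loss of carbon monoxide from a furan-2,3-dione to an alpha-oxoketene. O2-C4 and C4-C5 break, so C4 leaves with O9 as carbon monoxide. O2 ends up as a carbonyl oxygen on C10, C6-C10 drops to a single bond, and C5 becomes the central carbon of the ketene with O8.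

What would we say from the structures alone? The forecaster reasoned that a single transition state would carry the whole change. It expected one stage on the path. The forecaster judged O2-C4 to be the weaker bond of the two. It reasoned that O2 would donate into C10 as that bond stretched, so O2-C4 should change first. C4-C5 should come later, since C5 would have to rehybridize toward the ketene. Both bonds would need to stretch before carbon monoxide could leave, so the forecaster expected a late transition state. For a conjugated cyclic dione losing carbon monoxide, the forecaster guessed a barrier value of its own.

Now we turn to the calculation. Unless something else is named, an energy here is an electronic energy at B3LYP-D3(BJ)/def2-SVP in the gas phase, and a barrier is counted from the minimum at the reactant end of the path. Bond orders are Wiberg bond orders in the IAO basis and charges are IAO charges. We put our eye on O2-C4 and C4-C5. 1% into the stretch of the path in which the bonds change, the electronic energy at B3LYP-D3(BJ)/def2-SVP in the gas phase stands at 4.8 kcal/mol above the minimum at the reactant end of the path; O2-C4 is 1.45 Å long (bond order 0.91), C4-C5 is 1.63 Å long (0.83).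

How many stages does this path have? The blind forecast that the path would run in one stage holds: the path has a single stage.

Where does the transition state lie? The transition state lies at 48% of the stretch of the path in which the bonds change. The blind forecast that the transition state would be late holds: the two breaking bonds have made 67% of their change in bond order at the transition state, on average: by that measure (under 40% early, over 60% late) it is late; where it lies on the way, in per cent of the stretch, is another measure.

Do O2-C4 and C4-C5 change together or one after the other? At the transition state, O2-C4 is further along than C4-C5. O2-C4 reaches half of its change at 27% of the stretch of the path in which the bonds change, and C4-C5 reaches half of its change at 42% of that stretch. On the sequence, the blind forecast that O2-C4 would change before C4-C5 along the path has the numbers leaning in its favour: they put O2-C4 ahead, though not by enough on every measure for a firm call.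

How high is the transition state? The calculation gives a 28.3 kcal/mol barrier in electronic energy above the minimum at the reactant end of the path at ωB97M-V/def2-TZVP//B3LYP-D3(BJ)/def2-SVP in the gas phase. Beside it stands a 28.7 kcal/mol barrier in electronic energy above the minimum at the reactant end of the path at B3LYP-D3(BJ)/def2-SVP in the gas phase. The blind forecast of 31.0 kcal/mol for the barrier in electronic energy above the minimum at the reactant end of the path at B3LYP-D3(BJ)/def2-SVP in the gas phase was 2.3 kcal/mol too high.

We look once more at O2-C4 and C4-C5. 98% into the stretch of the path in which the bonds change, the electronic energy at B3LYP-D3(BJ)/def2-SVP in the gas phase stands at 23.5 kcal/mol above the minimum at the reactant end of the path; O2-C4 is 2.45 Å long (bond order 0.08), C4-C5 is 2.71 Å long (0.05). The point at 98% of that stretch is not the path's end: its energy stands 4.5 kcal/mol above the minimum at the product end of the path. The step as a whole carries a reaction energy of 19.0 kcal/mol in electronic energy between the minima at the two ends of the path at B3LYP-D3(BJ)/def2-SVP in the gas phase.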